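How far along its path does the saddle point lie when this bridged ketone gives up carbon monoxide, and does this step stand where the others of its class stand?

Begin at the reactant end of the path, before any bond has started to change. One molecule stands there, and the whole step can be read from its labelled atoms: `Fc1ccc([C:6]2=[C:1](C(F)(F)F)[C@H:8]3CC[C@@H:9]2[C:2]3=[O:4])cc1>>[O+:4]#[C-:2].Fc1ccc([C:6]2=[CH:9]CC[CH:8]=[C:1]2C(F)(F)F)cc1`. As drawn, from left to right, this step is a cheletropic loss of carbon monoxide from a cyclic ketone to a diene.

Let us walk round the reactant. Its skeleton is a six-membered carbon ring made of C8, C1, C6, C9 and two methylene groups. C2, the ketone carbon, links C8 and C9 as a one-carbon bridge, and it carries O4. C8 and C9 are therefore the two bridgehead carbons, and each of them bears one hydrogen. Between them run two paths through the six-membered ring: one through the two methylene groups, the other through C1 and C6, which share the ring's double bond.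

Now the groups at the reacting atoms. C1 bears the trifluoromethyl group. C6 bears a phenyl ring with fluorine in the para position. These two substituents stand on neighbouring carbons. C8 is bonded to C1, the carbon with the trifluoromethyl group, and C9 is bonded to C6, the carbon with the aryl group, so the two bridgeheads have different neighbours. C2 has no substituent beyond O4.

Next, the bonds that change. Two bonds break, C9-C2 and C8-C2, and these are the two links that hold the bridge to the ring. C2 and O4 leave as carbon monoxide, `[C-:2]#[O+:4]`, in which C2-O4 is drawn as a triple bond, whereas the ketone has it drawn as a double bond. In the ring, C9-C6 rises to a double bond and C1-C8 rises to a double bond, while C6-C1 drops to a single bond. The second product is the six-membered ring diene `Fc1ccc([C:6]2=[CH:9]CC[CH:8]=[C:1]2C(F)(F)F)cc1`. The trifluoromethyl group stays on C1, the aryl group stays on C6, and the two methylene groups stay between C8 and C9.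

A bond's progress is the share made of its change in Wiberg bond order from end to end of the path; the energies, electronic, in the gas phase, at B3LYP-D3(BJ)/def2-SVP, count from the minimum at the reactant end of the path. The step has a barrier of 35.6 kcal/mol and a reaction energy of +8.6 kcal/mol. At the saddle point C9-C2 measures 2.08 Å (bond order 0.40) and C8-C2 measures 2.12 Å (bond order 0.39). There the two breaking bonds have come 57% of their way on the mean; in its class, 333 steps computed alike, the median is 58% and eight of ten lie between 56% and 60%: this step lies at the lower edge of that span, within a point of its end. Of these steps the half with a reaction energy of +28.4 kcal/mol or under has its saddle points at a median of 57%, the other half at 58%: within a point of each other: in this class the two halves do not part; this step is of the less uphill half. Taken class by class, 87 classes computed alike: the classes' saddle points lie at a median of 27% in the third with the most downhill median reaction energies (-107.9 kcal/mol to -31.5 kcal/mol), 39% in the middle third, 51% in the third at the uphill end (-9.5 kcal/mol to +39.7 kcal/mol); this step's class, at +28.4 kcal/mol, belongs to the last third; for related steps textbooks know this direction, the more downhill the earlier the saddle point, as the Hammond postulate. Within 2 points of the median of this step's class: there lie eight of ten or more of its steps, and so much a next step of the class has to allow for.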